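Study note on one step: `C[C@H](C(F)F)[c:7]1[n:4][s:5][c:3](=O)[o:6]1>>C[C@H](C(F)F)[C:7]#[N+:4][S-:5].O=[C:3]=[O:6]`.

The forecaster's first thought on this ring was that C7-O6 and S5-C3 would have to break in one event.

The step drawn here, read from left to right, is a loss of carbon dioxide from a 1,3,4-oxathiazol-2-one to a nitrile sulfide.

Reading the left side by hand: the reactant `C[C@@H]([c:7]1[n:4][s:5][c:3](=O)[o:6]1)C(F)F` is a five-membered ring with one nitrogen, one sulfur, one oxygen and two carbons. C7 is joined to N4 and O6 and carries the side chain, a stereocentre bearing a methyl group and a difluoromethyl group. C3 is joined to S5 and O6 and holds the carbonyl oxygen. N4 and S5 are bonded to each other. The right side has two molecules. One is `C[C@@H]([C:7]#[N+:4][S-:5])C(F)F`, a chain of C7, N4 and S5 on the same side chain. The other is `O=[C:3]=[O:6]`, which takes up C3, O6 and the carbonyl oxygen. So O6 leaves C7 and stays on C3, while S5 leaves C3 and stays on N4. C7-N4 is drawn as a triple bond on the right, and C3-O6 as a double bond. No bond of the side chain stands among the bonds that change.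

The forecaster reasoned that the barrier would come from breaking two bonds at once and from opening the ring. It expected the nitrile sulfide to be a high-energy species and carbon dioxide to be very stable, with the step as a whole somewhat uphill. The forecaster concluded that the saddle point should lie near the middle of the path. The forecaster argued that the two breaking bonds would differ. One would expect the bond from sulfur to the carbonyl carbon to be the longer and weaker one, and sulfur should let go of that carbon easily. One would expect the carbon-oxygen bond next to the side chain to be the shorter and stronger one, and it should stretch less. It guessed a number for the barrier and for each of the two stretched bonds.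

Now the calculation. The level is ωB97M-V/def2-TZVP//B3LYP-D3(BJ)/def2-SVP in the gas phase and the energies are given in electronic energy, unless something else is named; a barrier is counted from the reactant at its lowest located minimum. For the step from end to end, the two sides are separated by a reaction energy in electronic energy between the separate, relaxed molecules of the two sides at ωB97M-V/def2-TZVP//B3LYP-D3(BJ)/def2-SVP in the gas phase that comes to 23.2 kcal/mol.

How high is the climb to the saddle point? With the saddle point and the minima on both sides kept as optimised at B3LYP-D3(BJ)/def2-SVP, the barrier in electronic energy above the reactant at its lowest located minimum in the gas phase comes to 33.1 kcal/mol at B3LYP-D3(BJ)/def2-SVP, 38.9 kcal/mol at M06-2X/def2-TZVP, 38.8 kcal/mol at PBE0-D3(BJ)/def2-SVP, 39.0 kcal/mol at ωB97X-D/def2-SVP and 39.9 kcal/mol at ωB97M-V/def2-TZVP. The blind forecast of 32.0 kcal/mol for the barrier in electronic energy above the reactant at its lowest located minimum at ωB97M-V/def2-TZVP//B3LYP-D3(BJ)/def2-SVP in the gas phase lies 7.9 kcal/mol under the calculated value.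

What does a continuum solvent do to the climb? Going from the gas phase to the SMD (solvation model based on density) continuum model of acetonitrile at B3LYP-D3(BJ)/def2-SVP, in electronic energy, lowers the barrier, counted from the reactant at its lowest located minimum, by 1.8 kcal/mol. Going from the gas phase to the SMD (solvation model based on density) continuum model of toluene at B3LYP-D3(BJ)/def2-SVP, in electronic energy, moves the barrier, counted from the reactant at its lowest located minimum, by 0.9 kcal/mol, which counts as about the same.

Back to the ring itself, and to the bond at C7. The path opens with C7-O6 at 1.36 Å at the reactant end of the path and arrives at C7-O6 at 2.06 Å at the transition state. The forecast of 1.88 Å for C7-O6 is 0.18 Å shorter than the calculated value.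

Now the sulfur side of the ring. Here the path opens with S5-C3 at 1.79 Å at the reactant end of the path and arrives at S5-C3 at 2.19 Å at the transition state. The forecast of 2.30 Å for S5-C3 is 0.11 Å longer than the calculated value and counts as a hit. The guess that C7-O6 would stretch less than S5-C3 does not hold: it lengthens more on the way to the transition state.

Lengths alone leave open how far each bond has come, so bond orders and charges are the next thing to write down. Charges are IAO charges and bond orders are Wiberg bond orders in the IAO basis, at B3LYP-D3(BJ)/def2-SVP. The two breaking bonds stand at a C7-O6 bond order of 0.25 at the transition state and an S5-C3 bond order of 0.53. On the other side of the ledger are a C7-N4 bond order of 2.30 and a C3-O6 bond order of 1.53.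

Charges, atom by atom, each with its starting value beside it. S5 carries 0.35 e on S5 at the reactant end of the path and then 0.10 e on S5 at the transition state. O6 carries -0.30 e on O6 at the reactant end of the path and then -0.46 e on O6 at the transition state. C3 carries 0.36 e on C3 at the reactant end of the path and then 0.51 e on C3 at the transition state. C7 carries 0.32 e on C7 at the reactant end of the path and then 0.29 e on C7 at the transition state.

On the sequence of events, along the path C7-O6 changes before S5-C3. C7-O6 has made 76% of its change in bond order at the transition state, and S5-C3 has made 49% of its change in bond order. The two breaking bonds have made 62% of their change in bond order on average, and the step has a synchronicity of 0.79 at the transition state. The blind forecast that the transition state would be central does not hold: the saddle point is late.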